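`CC[C:1]1([O:4]C(C)C)[N:3]=[N:5]1`

C1-N3 and C1-N5 are the bonds at stake in `CC[C:1]1([O:4]C(C)C)[N:3]=[N:5]1>>CC[C:1][O:4]C(C)C.[N:3]#[N:5]`: both stand in the drawn ring, and both are gone from the products. No new bond has to form between atoms that start apart.

As drawn, from left to right, this step is a loss of dinitrogen from a diazirine to a carbene.

Before any number, what do the structures themselves say? The reactant `CC[C:1]1([O:4]C(C)C)[N:3]=[N:5]1` holds a three-membered ring. C1 is its one carbon, and it carries an ethyl group and, through O4, an isopropoxy group. N3 and N5 carry no substituent. N3-N5 is drawn double in the ring and triple in `N#N`, while C1 stays behind in `CC[C:1][O:4]C(C)C` with its two groups. That leaves several things to be settled. Do the two ring bonds stretch alike on the way out? How much bonding remains at the top of the path? What becomes of the charge on C1?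

Start with the reactant, where the optimised structure has C1-N3 at 1.46 Å at the reactant end of the path and C1-N5 at 1.45 Å. Then the top of the path: the calculation locates lengths of 2.01 Å for C1-N3 and 1.72 Å for C1-N5 at the transition state. Geometry is one measure; what has to be known next is the bonding. Here, by bond order is meant the Wiberg bond order in the IAO basis, by charge the IAO charge, at B3LYP-D3(BJ)/def2-SVP. The two ring bonds show a bond order of 0.53 for C1-N3 at the transition state and a bond order of 0.68 for C1-N5. Set against the whole journey, C1-N3 has covered 44% of the way to its product bond order, and C1-N5 has covered 28% of the way to its product bond order.

What of the nitrogen pair on its way out? It has a bond order of 2.31 for N3-N5. And the link to O4, drawn single on both sides? The figure there is a bond order of 1.26 for C1-O4. For the charge question, the calculation pairs C1 with a charge of 0.34 e at the reactant end of the path with C1 with a charge of 0.16 e at the transition state.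

Which motion carries the structure across the top? The saddle point has a single imaginary frequency of 528i cm-1. C1-N3 makes up 59% of the stretching of the two breaking bonds in the imaginary mode, and C1-N5 makes up 41% of the stretching of the two breaking bonds in the imaginary mode.

Where does this point lie between the two ends? On average the two breaking bonds stand at 36% of their change in bond order at the transition state. In the calculation, the saddle point is early, and the path runs in one stage.

Only now can the energy be asked for. Unless the sentence names something else, read every energy as electronic energy at ωB97M-V/def2-TZVP on geometries from B3LYP-D3(BJ)/def2-SVP in the gas phase and every barrier as measured from the minimum at the reactant end of the path. How high is the climb out of the ring? The calculation arrives at a barrier that comes to 29.5 kcal/mol in electronic energy above the minimum at the reactant end of the path at ωB97M-V/def2-TZVP//B3LYP-D3(BJ)/def2-SVP in the gas phase. And where does the step end? The path closes with a -2.7 kcal/mol reaction energy in electronic energy between the minima at the two ends of the path at ωB97M-V/def2-TZVP//B3LYP-D3(BJ)/def2-SVP in the gas phase.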